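The reactant `C=[N:6][CH2:8][NH:4][CH:5]=C` is a short open chain. The methylene carbon C8 sits between two nitrogens. On one side is N6, an imine nitrogen that carries a terminal methylene group through a double bond. On the other side is N4, which bears one hydrogen and is joined to C5, the inner carbon of a vinyl group.

What has to happen can be read from the products `[NH:4]=[CH2:8]` and `C=[N:6][CH:5]=C`. C5-N6 forms. N4-C5 breaks, and C8-N6 breaks as well. C8-N4 rises to a double bond, so N4 and C8 leave as a small imine while the vinyl group ends up on N6. The reacting atoms N6, C8, N4 and C5 make up a ring of four atoms at the transition state.

What would one expect from the drawing alone? The forecaster reasoned that the lone pair on N6 could supply the new bond to C5. It reasoned that the lone pair on N4 could push toward C8 as N6 is released. The forecaster thought that this help from the lone pairs would be set against a small ring, two single bonds to cut and a vinyl carbon that should accept a nucleophile poorly. The barrier was therefore expected to be large, though still surmountable.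

On timing, the forecaster argued that N6 should close onto C5 ahead of the release of C5 by N4, because that contact would pull the two ends of the chain toward each other. The two cleavages were expected to come as a second phase behind a single transition state. The forecaster pictured that transition state midway, with the new bond expected to be partly made and the old bonds stretched.

Now to the computed path. Its conventions come once: the level is B3LYP-D3(BJ)/def2-SVP in the gas phase and the energies are given in electronic energy, unless something else is named; a barrier is counted from the minimum at the reactant end of the path. For the bonds, charges are IAO charges and bond orders are Wiberg bond orders in the IAO basis.

How high is the top of the path? The saddle point gives a barrier of 70.9 kcal/mol in electronic energy above the minimum at the reactant end of the path at B3LYP-D3(BJ)/def2-SVP in the gas phase. A single-point energy on the same geometry yields a barrier of 70.8 kcal/mol in electronic energy above the minimum at the reactant end of the path at ωB97M-V/def2-TZVP//B3LYP-D3(BJ)/def2-SVP in the gas phase. Regarding the height, the blind forecast of 42.0 kcal/mol for the barrier in electronic energy above the minimum at the reactant end of the path at B3LYP-D3(BJ)/def2-SVP in the gas phase lies 28.9 kcal/mol under the calculated value.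

Where on the path does that top stand? The transition state lies at 39% of the stretch of the path in which the bonds change. The blind forecast that the transition state would be central holds: judged by how far the bond changes have come, the transition state is central.

What do the three bonds around N6 and C5 look like just past the top? The things to watch are the contact between the vinyl carbon and the imine nitrogen, the old link of that carbon to N4, and the link that still ties N6 to the methylene carbon: at 49% of the stretch of the path in which the bonds change the electronic energy at B3LYP-D3(BJ)/def2-SVP in the gas phase is 68.4 kcal/mol above the minimum at the reactant end of the path, with C5-N6 at 1.50 Å (bond order 0.90), N4-C5 at 2.00 Å (0.33), C8-N6 at 1.53 Å (0.83).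

Do the bonds change one after the other? For the new bond and the methylene link, along the path C5-N6 changes before C8-N6. For the two cleavages, along the path N4-C5 changes before C8-N6. As for the pair at C5: the blind forecast that C5-N6 would change before N4-C5 along the path has the numbers leaning in its favour: the bond orders just past the top put C5-N6 ahead, though the lead is not wide enough on every measure for a firm call.

Does that sequence divide the path into separate phases? On its shape, the forecast that the path would run in two stages does not hold: the path has a single stage.

What remains is the product end, where the question is how the small imine and the new chain stand to each other, again seen through the same three bonds: at 99% of the stretch of the path in which the bonds change the electronic energy at B3LYP-D3(BJ)/def2-SVP in the gas phase is 36.0 kcal/mol above the minimum at the reactant end of the path, with C5-N6 at 1.41 Å (bond order 1.08), N4-C5 at 2.67 Å (0.01), C8-N6 at 2.20 Å (0.13).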